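`C[C:3]#[N+:5][N-:1]/[C:2](C)=[N:7]/c1cccc(C#N)c1`

Methyl groups sit on C3 and on C2, and N7 carries a phenyl ring with a cyano group meta to the point of attachment, in the step drawn as `C[C:3]#[N+:5][N-:1]/[C:2](C)=[N:7]/c1cccc(C#N)c1>>C[c:3]1[n:5][n:1][c:2](C)[n:7]1-c1cccc(C#N)c1`. The step drawn here, read from left to right, is a ring closure of an N-imidoyl nitrile imine to a 4H-1,2,4-triazole. The reactant is an open chain of five labelled atoms, running C3, N5, N1, C2, N7. C3 has two neighbours, its methyl carbon and N5, and it is joined to N5 by a triple bond. N5 carries the formal positive charge. N1, singly bonded to N5, carries the formal negative charge. N1 is also singly bonded to C2, the imidoyl carbon, which bears the second methyl group and a double bond to N7. N7 has two neighbours as well, C2 and the aryl ring. The molecule holds a second carbon-nitrogen triple bond, that of the cyano group, which lies on the aryl ring and carries no label. The two ends of the chain are C3 and N7, and the new bond C3-N7 joins them, closing a ring of five atoms. In the drawing, C3-N5 drops from a triple bond to a double bond. C2-N7 drops to a single bond, and N1-C2 rises to a double bond. In the product, N7 bears three substituents, namely C2, C3 and the aryl ring, C3 has gained N7 as its third neighbour, and the formal charges on N5 and N1 are gone. In this class one molecule passes through the saddle point; level, geometries and harmonic frequencies: B3LYP-D3(BJ)/def2-SVP; an ideal gas, 298.15 K, 1 atm; barriers count from the reactant at its lowest located minimum. The Gibbs free energy of activation is the electronic barrier plus the changes in zero-point energy and thermal enthalpy, plus the entropy term, which is minus the temperature times the change in entropy. This step's barrier goes from 5.5 kcal/mol in electronic energy to 6.5 kcal/mol in free energy: by +1.0 kcal/mol. The entropy term alone comes to +2.0 kcal/mol: a single molecule keeps its translation and nearly all its rotation on the way to the saddle point. 33 steps of the class are counted: their median correction is +0.7 kcal/mol, and four of five run from +0.4 kcal/mol to +1.2 kcal/mol; this step's correction lies inside that range. The rule to carry over: electronic barrier plus 0.7 kcal/mol gives the barrier in free energy, within 0.5 kcal/mol for at least four in five counted steps. Checked on this step itself: 6.2 kcal/mol from the rule, 6.5 kcal/mol from the calculation, a distance of 0.3 kcal/mol, inside the margin.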